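The bonds that have to be made and broken are read off the drawn reaction: `c1coc([C:3](CCC/[CH:5]=[CH:8]/[CH:1]=[CH2:9])=[CH2:7])n1>>c1coc([C@:3]23CCC[C@@H:5]2[CH:8]=[CH:1][CH2:9][CH2:7]3)n1`. The step drawn here, read from left to right, is an intramolecular Diels-Alder reaction. Two new bonds stand on the product side, C9-C7 and C5-C3. C9-C1 drops to a single bond, C8-C5 drops to a single bond, and C7-C3 drops to a single bond. C1-C8, a single bond in the reactant, rises to a double bond. The reactant is one molecule, an open chain bearing an oxazole ring. Its diene runs from C5 through C8 and C1 to C9, and C7-C3 is its third carbon-carbon double bond. C9 and C7 are methylene ends, each with two hydrogens. C5 carries one hydrogen and a chain of three methylene groups, and that chain ends at C3. C3 also carries the oxazole ring, attached through the ring carbon between oxygen and nitrogen. The product has two carbocyclic rings: a six-membered ring of C3, C5, C8, C1, C9 and C7, and a five-membered ring of C3, C5 and the three methylene groups. The two rings share C5-C3. Both C3 and C5 are drawn as stereocentres in the product. All energies are electronic energies in the gas phase; by reaction energy is meant the difference between the reactant and the product, each at its lowest located minimum; the two levels differ in how the energy is computed, not in the structures: the geometries are those of B3LYP-D3(BJ)/def2-SVP. For this step the calculation gives a reaction energy of -25.7 kcal/mol at B3LYP-D3(BJ)/def2-SVP and of -18.9 kcal/mol at B3LYP-D3(BJ)/def2-TZVP; the shift is +6.8 kcal/mol. Within the class, over 360 counted steps, the median shift is +6.1 kcal/mol, with eight of ten between +5.0 kcal/mol and +7.9 kcal/mol; this step is among those counted and lies inside that span. On a further step of the class, the reaction energy at B3LYP-D3(BJ)/def2-TZVP is estimated as the one at B3LYP-D3(BJ)/def2-SVP plus 6.1 kcal/mol, give or take 1.8 kcal/mol, that span's farthest reach from its median; that margin is on the change of level alone. On this step: -25.7 kcal/mol plus 6.1 kcal/mol gives -19.6 kcal/mol; the value computed at B3LYP-D3(BJ)/def2-TZVP is -18.9 kcal/mol, a gap of 0.7 kcal/mol, inside the margin. On the same geometries the more reliable ωB97M-V/def2-TZVP gives this step a reaction energy of -30.5 kcal/mol.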